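`C[Se@:5](=[O:3])[CH2:4][CH2:2]C(=O)C(F)(F)F`

The bonds of this step change in a ring of five reacting atoms at the saddle point: H2, O3, Se5, C4 and C2.

The reaction as drawn is `C[Se@:5](=[O:3])[CH2:4][CH2:2]C(=O)C(F)(F)F>>C[Se:5][OH:3].O=C(C(F)(F)F)[CH:2]=[CH2:4]`.

The step drawn here, read from left to right, is a selenoxide syn elimination.

What is the starting molecule? It is `C[Se@:5](=[O:3])[CH2:4][CH2:2]C(=O)C(F)(F)F`, an open chain with selenium at one end of the reacting part. Se5 carries a methyl group, a double bond to O3 and a single bond to C4, and it is drawn as a stereocentre.

What lies along the chain? C4 is a methylene carbon, bonded to Se5 and to C2. C2 is a methylene carbon as well: it bears H2 and a second hydrogen, and it is bonded to a carbonyl carbon. That carbonyl carbon carries a trifluoromethyl group, and the chain ends there as a ketone.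

How are the reacting ends linked? O3 stands on Se5, H2 stands on C2, and C4 joins Se5 to C2.

Which bonds change at the hydrogen? H2-C2 breaks and H2-O3 forms.

Which bonds change at selenium? C4-Se5 breaks, and Se5-O3 drops to a single bond.

What changes between the two carbons? C2-C4 rises to a double bond.

Which groups stay as they are? The methyl group on Se5, the carbonyl group on C2, the trifluoromethyl group on the carbonyl carbon and the two hydrogens on C4 change no bond as drawn.

What is new in the products? The step gives two molecules. In `C[Se:5][OH:3]`, selenium bears a hydroxyl group made of O3 and the former H2. In `[CH2:4]=[CH:2]C(=O)C(F)(F)F`, the new carbon-carbon double bond has C4 as its methylene end and C2 as the end that bears the carbonyl carbon.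

In this class one molecule passes through the saddle point; level, geometries and harmonic frequencies: B3LYP-D3(BJ)/def2-SVP; an ideal gas, 298.15 K, 1 atm; barriers count from the reactant at its lowest located minimum.

A Gibbs free energy of activation adds to the electronic barrier the changes in zero-point energy, thermal enthalpy and, times minus the temperature, entropy.

A correction of -3.8 kcal/mol leads from 14.5 kcal/mol in electronic energy to 10.7 kcal/mol in free energy.

The entropy term alone comes to -0.2 kcal/mol: a single molecule keeps its translation and nearly all its rotation on the way to the saddle point.

69 reactions of the class are counted: their median correction is -3.6 kcal/mol, and four of five run from -4.3 kcal/mol to -3.0 kcal/mol; here it lies inside that range.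

For a further reaction of the class: its electronic barrier less 3.6 kcal/mol, margin 0.7 kcal/mol: enough in at least four of five counted reactions.

For this reaction the median correction gives 10.9 kcal/mol, the computed barrier 10.7 kcal/mol: a gap of 0.2 kcal/mol, inside the margin.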